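The forecaster thought of one thing on seeing `O(c1[c:5](cc(Cl)cc1)[C:1](n1cncn1)=[CH2:2])CCC(C)C.F[C:8](F)F>>c1nn(cn1)[C:1]([c:5]1cc(Cl)ccc1OCCC(C)C)[CH2:2][C:8](F)(F)F`: a highly reactive radical and an open alkene end.

The step is an addition of a carbon radical at the methylene end of a vinyl arene.

I read the drawing for myself. C8 is the carbon of the trifluoromethyl radical. C2 is the methylene end of the alkene. C1 carries the triazole ring and, through C5, the aryl ring. That ring bears a chlorine and an alkoxy group. One bond forms, C2-C8. C2-C1 becomes a single bond. In the product C1 carries the unpaired electron.

Now I go through the forecaster's reasoning. The forecaster reasoned that the step should be strongly exothermic. A new sigma bond would replace a pi bond. The radical left on C1 should be stabilised by the aryl ring and the triazolyl nitrogen. The forecaster argued that the low singly occupied orbital of the radical would interact well with the high-lying pi orbital of the alkene. Attack at C2 should meet almost no resistance. The forecaster assumed that the partners would be weakly bound before the attack. Tightening their orientation should cost a little additional entropy. The forecaster concluded that counting from the bound pair should keep the barrier down. The transition state should come early, with C2-C8 still long.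

I need an energy now, so I fix the terms. The zero is the complex of both partners, in gas-phase free energy (low modes after Grimme, 1 atm and 298 K).

OrbMol v2 (a neural network potential) yielded both energies and geometries.

How large is the barrier? The computation yields a 4.0 kcal/mol barrier. Just one starting arrangement and conformer of the partners was followed.

The blind guess of 4.0 kcal/mol for the barrier came out right to the printed digit.

I turn to the energy of the whole step. I write down a -38.6 kcal/mol reaction energy between the path's two minima.

Geometry comes next. I take the alkene bond now. Across the three structures I get C2-C1 at 1.32 Å in the path's first minimum, C2-C1 at 1.34 Å at the saddle and C2-C1 at 1.50 Å at the end of the path.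

The bond to the aryl ring is my next stop. Here I note C1-C5 of length 1.49 Å at the path's start, C1-C5 at 1.48 Å at the transition state and C1-C5 at 1.42 Å at the end of the path.

That leaves the new bond. The product has C2-C8 at 1.52 Å at the path's product end. The saddle point has a C2-C8 separation of 2.51 Å at the saddle.

The forecast of 2.40 Å for C2-C8 lay 0.11 Å too short. The potential was trained to match ωB97M-V with def2-TZVPD.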